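In `C[Si](C)(C)[CH:5]=[N+:8]=[N-:1].FC(F)(F)[C:7]#[CH:6]>>C[Si](C)(C)[C@@H:5]1[N:8]=[N:1][CH:6]=[C:7]1C(F)(F)F`, a trimethylsilyl group and one hydrogen sit on C5, a trifluoromethyl group sits on C7, and one hydrogen sits on C6. The step drawn here, read from left to right, is a 1,3-dipolar cycloaddition of a diazo compound to an alkyne. The first molecule on the left is trimethylsilyldiazomethane: C5 is double-bonded to the central nitrogen N8, which carries a formal positive charge, and the terminal nitrogen N1 carries a formal negative charge. The second molecule is a terminal alkyne, with C6 as its end carbon. The right side is one neutral molecule, a five-membered ring of three carbons and two nitrogens. Two bonds are new: C5-C7 forms between the two substituted carbons, and N1-C6 forms between the terminal nitrogen and the end carbon of the alkyne. No atom leaves, and no bond is gone outright. C5-N8 drops to a single bond, and C7-C6, a triple bond on the left, stands as a double bond on the right. The product has no formal charge on N8 or N1. C5 has four different neighbours in the product, and the drawing gives this stereocentre one defined configuration. The comparison is of electronic energies in the gas phase; one set of geometries, optimised at B3LYP-D3(BJ)/def2-SVP, serves both levels; each reaction energy is taken between the separate, relaxed molecules of the two sides. This step's reaction energy is -63.5 kcal/mol at B3LYP-D3(BJ)/def2-SVP and -55.5 kcal/mol at B3LYP-D3(BJ)/def2-TZVP, a shift of +8.0 kcal/mol. In this class, with 479 steps counted, the shift has a median of +5.4 kcal/mol, eight of ten from +4.5 kcal/mol to +7.5 kcal/mol; this step, one of those counted, lies over that span. With a further step of this class in hand, the reaction energy at B3LYP-D3(BJ)/def2-TZVP is estimated as the one at B3LYP-D3(BJ)/def2-SVP plus 5.4 kcal/mol, with a margin of 2.1 kcal/mol, that span's farthest reach from its median; the margin is on the shift between the two levels alone, not on how accurate either level is. Applied to this step, the rule turns -63.5 kcal/mol into -58.1 kcal/mol (plus 5.4 kcal/mol); the calculation at B3LYP-D3(BJ)/def2-TZVP has -55.5 kcal/mol, a gap of 2.6 kcal/mol, outside the margin.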